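`CC(/N=[CH:3]\[O:1]C)[CH:5]=[O:9]`

Which atoms take part in this step, and what happens to the bonds between them?

The ring in which the bonds change holds four atoms at the saddle point, C3, O1, C5 and O9, and the step as drawn is `CC(/N=[CH:3]\[O:1]C)[CH:5]=[O:9]>>CC1N=[CH:3][O:9][CH:5]1[O:1]C`.

The class of this step gathers steps that start from one molecule, drawn from two public data sets and recomputed at one level, in each of which, as here, two carbon-oxygen bonds form, a carbon-oxygen bond breaks and a carbon-oxygen double bond becomes a single bond. For the class it counts which bonds change and which of them share an atom, nothing else in the molecule; no member has more than 10 non-hydrogen atoms.

Let us take the reactant atom by atom. It is an open chain with no ring in it. O1 carries a methyl group and is joined to C3. C3 carries one hydrogen and a double bond to a nitrogen atom. That nitrogen is joined to a carbon that bears a methyl group and a hydrogen, and this carbon is joined to C5. C5 is the carbon of an aldehyde group: it carries one hydrogen and a double bond to O9. The nitrogen and the methyl-bearing carbon are the two atoms that stand between C3 and C5 in the chain.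

Now the changes. C3-O1 breaks and C5-O1 forms, which puts O1 and its methyl group on C5. C3-O9 forms, and C5-O9 drops to a single bond. What is new in the product is a ring of five atoms, closed through O9. C3 now bears O9 in place of O1, and C5 bears O9 as a ring member and O1 as a methoxy group on the ring.

The two barriers are taken from the minimum at the reactant end of the path; one level serves throughout, B3LYP-D3(BJ)/def2-SVP in the gas phase, for geometries and harmonic frequencies too; in this class one molecule passes through the saddle point. Zero-point energy is what a molecule's vibrations keep at absolute zero; a barrier takes in its change from starting point to saddle point. This step's barrier: 62.9 kcal/mol in electronic energy, 61.2 kcal/mol with zero-point energy; the correction is -1.7 kcal/mol. Counted over 65 of the class's steps, the correction has a median of -1.8 kcal/mol; the middle four fifths reach from -3.2 kcal/mol to -1.1 kcal/mol; the step told here lies inside that range. With only the electronic barrier of a further step in hand: take off 1.8 kcal/mol, keep 1.4 kcal/mol as margin; at least four of five counted steps lay inside. The rule's answer for this step is 61.1 kcal/mol, the calculated barrier 61.2 kcal/mol; they part by 0.1 kcal/mol: inside the margin.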